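`COC(=O)c1cc([C:1](C2CC2)=[O:2])n2c(C)ccc(Br)c12.[IrH+:3]1<-2<-3<-4<-5(<-[cH-]6[cH]5[cH]4[cH]2[cH]36)<-[NH:7](CC[O:5]1)C`

A: Across this step the fused rings, the methyl ester, the bromine, the cyclopropyl group on C1 and the ring ligand on Ir3 all stay in place.
B: Then draw it for me. `COC(=O)c1cc([C:1](C2CC2)=[O:2])n2c(C)ccc(Br)c12.[IrH+:3]1<-2<-3<-4<-5(<-[cH-]6[cH]5[cH]4[cH]2[cH]36)<-[NH:7](CC[O:5]1)C>>COC(=O)c1cc([C@@H:1](C2CC2)[OH:2])n2c(C)ccc(Br)c12.[Ir+:3]1<-2<-3<-4<-5([O:5]CC[N:7]1C)<-[cH]1[cH]5[cH-]2[cH]3[cH]41`
A: What happens here is the reduction of a carbonyl group by an iridium hydride and the amine bound beside it.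
B: What sits on the metal?
A: The ligands of Ir3 at the start include cyclopentadienyl and an amino alkoxide. H3 sits on Ir3 as well, and N7 carries H7 and a methyl group, with a carbon chain running from N7 to O5. The source of both geometries and energies is OrbMol v2 (a neural network potential).
B: Is the complex charged?
A: The charges drawn on the metal and on its ring cancel, and the complex is neutral.
B: Which atoms change partners?
A: As drawn, C1-H3 and O2-H7 form while Ir3-H3 and N7-H7 break.
B: How do the partners lie?
A: At the start and at the end the two molecules form a single complex. The aromatic ring on C1 faces the ring ligand of Ir3, and the opposite arrangement was not computed.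
B: Do H3 and H7 travel in step, or does one lead?
A: The hydride still bridges metal and carbon at the transition state, nearer to carbon, while the proton is on the move.
B: Give me H3 first.
A: Before the step Ir3-H3 is 1.60 Å, at the saddle point 1.99 Å, and at the saddle point C1-H3 is 1.24 Å, after the step 1.10 Å.
B: Now H7.
A: N7-H7 passes from 1.02 Å before the step to 1.10 Å at the transition state. O2-H7 is 0.98 Å after the step, and the saddle-point length of O2-H7 is left out, as the method fixes it less well.
B: What becomes of the carbonyl group, C1-O2?
A: O2-C1 is 1.23 Å before the step, 1.32 Å in the transition state and 1.41 Å after the step.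
B: Is the path of H3 straight between Ir3 and C1?
A: The angle Ir3-H3-C1 measures 151° at the saddle.
B: And the amino alkoxide on the metal?
A: Ir3-N7 goes from 2.15 Å through 2.09 Å at the saddle to 1.98 Å. At the transition state Ir3-O5 stands at 1.99 Å; it is 2.05 Å before the step and 1.95 Å after the step.
B: What has the substrate become?
A: An alcohol, with the former H3 on C1 and the former H7 on O2, while N7 and O5 both remain on Ir3.
B: And the energies?
A: OrbMol v2 approximates ωB97M-V/def2-TZVPD, and a small network trained at this level on like steps corrected the electronic energies. Zero-point energy is left out of the electronic energies, while a hydrogen moves in this step. The scale is gas-phase electronic energy, from the first minimum. The forward direction carries an activation barrier of 25.7 kcal/mol. The start is one located arrangement of the partners, in one conformer, which need not be the lowest. The end lies 6.3 kcal/mol above the start, which leaves a return barrier of 19.4 kcal/mol. The other steps of the cycle were left out.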